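Start with what the drawings give, before asking anything of a calculation. The reaction of the pentafluoroethyl member is `C[S@:9](=[O:2])[CH2:8][CH2:6]C(F)(F)C(F)(F)F>>C[S:9][OH:2].FC(F)(F)C(F)(F)[CH:6]=[CH2:8]`. Its reactant, `C[S@:9](=[O:2])[CH2:8][CH2:6]C(F)(F)C(F)(F)F`, has S9 bonded to O2, to a methyl group and to C8; C8 is joined to C6, and C6 bears H6 and the pentafluoroethyl group. The other reactant, `COc1ccccc1[CH2:6][CH2:8][S@@:9](C)=[O:2]`, has this chain too, and its C6 bears a 2-methoxyphenyl group. That group is the one change, and it stands directly on a reacting atom.

What must happen in both? H6 passes from C6 to O2: the H6-O2 bond forms, H6-C6 breaks, C8-S9 breaks, S9-O2 drops from a double to a single bond, and C6-C8 gains double-bond character.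

What could the change of group do to the barrier? The forecaster reasoned that the ring of the 2-methoxyphenyl member would conjugate with the developing C6-C8 double bond and would spread negative charge away from C6. The forecaster expected the pentafluoroethyl group to work by inductive pull on H6 alone, with no conjugation to offer. The forecaster concluded that the 2-methoxyphenyl member would have the lower barrier, and it guessed a figure for the gap.

What follows is electronic energy at ωB97M-V/def2-TZVP on geometries from B3LYP-D3(BJ)/def2-SVP in the gas phase wherever nothing else is named, with each barrier counted from the reactant at its lowest located minimum. On the ordering of the two members, the blind forecast that the 2-methoxyphenyl member would have the lower barrier does not hold: the barrier in electronic energy above the reactant at its lowest located minimum at ωB97M-V/def2-TZVP//B3LYP-D3(BJ)/def2-SVP in the gas phase for the 2-methoxyphenyl member, 36.6 kcal/mol, is higher than that for the pentafluoroethyl member, 32.7 kcal/mol. The barrier in electronic energy above the reactant at its lowest located minimum at ωB97M-V/def2-TZVP//B3LYP-D3(BJ)/def2-SVP in the gas phase of the pentafluoroethyl member lies 3.9 kcal/mol below that of the 2-methoxyphenyl member. The gap itself: the blind forecast of 3.0 kcal/mol for the gap by which the 2-methoxyphenyl member would lie below the other, both barriers taken in electronic energy above the reactant at its lowest located minimum at ωB97M-V/def2-TZVP//B3LYP-D3(BJ)/def2-SVP in the gas phase, came out 6.9 kcal/mol too large.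

Next to be known is what the atoms do at each transition state. By bond order is meant the Wiberg bond order in the IAO basis, by charge the IAO charge, at B3LYP-D3(BJ)/def2-SVP. The group stands on C6. The bonds to question are H6-C6 and H6-O2, the pair that carries H6 across. How far has each come, relative to its partner? H6-O2 and H6-C6 are about equally far along at the transition state of the pentafluoroethyl member, and H6-C6 and H6-O2 are about equally far along at the transition state of the 2-methoxyphenyl member. Where does each transition state stand between reactant and products? The transition state is central in both members. What of C8-S9, and of the charges on the other reacting atoms? The two members are about the same in the share of its change in bond order that H6-O2 has made, the share of its change in bond order that H6-C6 has made, the share of its change in bond order that C8-S9 has made, the charge on H6, the charge on C8 and the charge on O2, all at the transition state.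

Two charges are left to read, on C6, which carries the group, and on S9, the atom that parts from C8. Read side by side, the charge on C6 at the transition state of the pentafluoroethyl member, -0.35 e, is more negative than that at the transition state of the 2-methoxyphenyl member, -0.29 e, and the charge on S9 at the transition state of the pentafluoroethyl member, 0.70 e, is more positive than that at the transition state of the 2-methoxyphenyl member, 0.67 e.

Where does the step end, once the products are apart? The reaction energy in electronic energy between the separate, relaxed molecules of the two sides at ωB97M-V/def2-TZVP//B3LYP-D3(BJ)/def2-SVP in the gas phase for the pentafluoroethyl member, 21.1 kcal/mol, is higher than that for the 2-methoxyphenyl member, 20.0 kcal/mol. One check remains for a sceptic: what do the barriers look like at the level that supplied the geometries? The barrier in electronic energy above the reactant at its lowest located minimum at B3LYP-D3(BJ)/def2-SVP in the gas phase for the 2-methoxyphenyl member, 25.2 kcal/mol, is higher than that for the pentafluoroethyl member, 21.8 kcal/mol.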